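Question: for the endo addition of `CN=O` to the diene `C/C=C/C=C/Cl`, what number is meant by "the barrier"?

Answer. Start with the labelled reaction, `C/[CH:3]=[CH:8]/[CH:9]=[CH:2]/Cl.C[N:4]=[O:6]>>C[C@H:3]1[CH:8]=[CH:9][C@@H:2](Cl)[N:4](C)[O:6]1`. In the diene, C2 carries the chlorine atom and C3 carries a methyl group; C9 and C8 lie between them. In the partner, N4 bears a methyl group and is doubly bonded to O6. The product is a six-membered ring, so C2-N4 forms and C3-O6 forms. C2-C9 drops to a single bond, C8-C3 drops to a single bond, and N4-O6 drops to a single bond, while C9-C8 rises to a double bond. At the saddle point the reacting atoms form a ring of six atoms, in the endo arrangement. How high does this saddle point lie, and how does the answer depend on the kind of energy and on the level of theory?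

A convention comes before any value: the level is ωB97M-V/def2-TZVP//B3LYP-D3(BJ)/def2-SVP in the gas phase and the energies are given in electronic energy, unless something else is named; a barrier is counted from the separated molecules. On that footing the calculation gives a 12.7 kcal/mol barrier in electronic energy above the separated molecules at ωB97M-V/def2-TZVP//B3LYP-D3(BJ)/def2-SVP in the gas phase.

Now the kind of energy. Zero-point energy is the vibrational energy that a molecule keeps even in its ground vibrational state. Once it is included, the result is a 15.1 kcal/mol barrier in electronic energy with zero-point energy above the separated molecules at ωB97M-V/def2-TZVP//B3LYP-D3(BJ)/def2-SVP in the gas phase. The thermal terms come next, and the saddle point then stands at a 14.0 kcal/mol barrier in enthalpy above the separated molecules at ωB97M-V/def2-TZVP//B3LYP-D3(BJ)/def2-SVP in the gas phase. What does the step to free energy do? The computed value is a 28.0 kcal/mol barrier in free energy (harmonic, 1 atm) above the separated molecules at ωB97M-V/def2-TZVP//B3LYP-D3(BJ)/def2-SVP in the gas phase. On the geometry's own level the same step can be followed as a shift: going from electronic energy to free energy (harmonic, 1 atm) at B3LYP-D3(BJ)/def2-SVP in the gas phase raises the barrier, counted from the separated molecules, by 15.3 kcal/mol. With the other treatment of the low modes one obtains a 28.2 kcal/mol barrier in free energy (low modes after Grimme, 1 atm) above the separated molecules at ωB97M-V/def2-TZVP//B3LYP-D3(BJ)/def2-SVP in the gas phase.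

Now the level of theory, with the kind of energy put back to the bare electronic one. Side by side, keeping the structures of the saddle point and of the minima on both sides as B3LYP-D3(BJ)/def2-SVP gave them, the barrier in electronic energy above the separated molecules in the gas phase is 3.4 kcal/mol at B3LYP-D3(BJ)/def2-SVP, 3.9 kcal/mol at B3LYP-D3(BJ)/6-31G(d), 12.1 kcal/mol at M06-2X/def2-TZVP, 10.7 kcal/mol at ωB97X-D/6-311+G(d,p) and 12.7 kcal/mol at ωB97M-V/def2-TZVP. Against the geometry's own level, going from B3LYP-D3(BJ)/def2-SVP to B3LYP-D3(BJ)/6-31G(d)//B3LYP-D3(BJ)/def2-SVP, in electronic energy in the gas phase, moves the barrier, counted from the separated molecules, by 0.4 kcal/mol, which counts as about the same. For the next functional, going from B3LYP-D3(BJ)/def2-SVP to M06-2X/def2-TZVP//B3LYP-D3(BJ)/def2-SVP, in electronic energy in the gas phase, raises the barrier, counted from the separated molecules, by 8.6 kcal/mol. Likewise, going from B3LYP-D3(BJ)/def2-SVP to ωB97X-D/6-311+G(d,p)//B3LYP-D3(BJ)/def2-SVP, in electronic energy in the gas phase, raises the barrier, counted from the separated molecules, by 7.2 kcal/mol.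

The standard state remains, and with it the answer closes on a 26.3 kcal/mol barrier in free energy (low modes after Grimme, 1 M) above the separated molecules at ωB97M-V/def2-TZVP//B3LYP-D3(BJ)/def2-SVP in the gas phase.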